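`O=[C:8]1[CH:5]=[C:1](C(F)(F)F)[C@H:6]1C(F)(F)F`

A: Take the ring as drawn. It has four atoms: C8, C5, C1 and C6. C8 carries the carbonyl oxygen, C5 carries a hydrogen, C1 carries a trifluoromethyl group, and C6 carries a hydrogen and the second trifluoromethyl group.

B: So the two trifluoromethyl groups sit on neighbouring ring atoms, and C6 stands next to the carbonyl carbon C8. What becomes of that ring?

A: The drawn step is `O=[C:8]1[CH:5]=[C:1](C(F)(F)F)[C@H:6]1C(F)(F)F>>O=[C:8]=[CH:5]/[C:1](C(F)(F)F)=[CH:6]\C(F)(F)F`

B: Give it a name.

A: The step drawn here, read from left to right, is an electrocyclic ring opening of a cyclobutenone to a vinylketene.

B: Read the bonds off for me. Which one goes?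

A: C8-C6 breaks, and the ring opens with it.

B: So the four ring carbons end as an open chain, running C8, C5, C1, C6?

A: Yes, with C8 and C6 at the two ends of that run and the oxygen on C8.

B: And the rest of the drawing?

A: C5-C1 is double on the left and drops to a single bond on the right. C8-C5 rises to a double bond, and C8 then holds two double bonds, one to oxygen and one to C5. C1-C6 rises to a double bond as well. C6 keeps its hydrogen and its trifluoromethyl group, and C1 keeps its group.

B: In which conventions do the numbers come?

A: For the energies, energies are given in electronic energy at B3LYP-D3(BJ)/def2-SVP in the gas phase and a barrier is counted from the minimum at the reactant end of the path, unless something else is named. For the bonds, by bond order is meant the Wiberg bond order in the IAO basis, by charge the IAO charge.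

B: Where does C8-C6 stand near the start of the stretch in which the bonds change?

A: Once 3% of the stretch of the path in which the bonds change lies behind, the electronic energy at B3LYP-D3(BJ)/def2-SVP in the gas phase has come to 9.1 kcal/mol above the minimum at the reactant end of the path; C8-C6 measures 1.66 Å (bond order 0.83).

B: Where does the transition state lie?

A: The transition state lies at 60% of the stretch of the path in which the bonds change.

B: How high is it?

A: The calculation finds a barrier of 25.8 kcal/mol above the minimum at the reactant end of the path, in electronic energy at B3LYP-D3(BJ)/def2-SVP in the gas phase. Beside it stands a barrier of 28.1 kcal/mol above the minimum at the reactant end of the path, in electronic energy at ωB97M-V/def2-TZVP//B3LYP-D3(BJ)/def2-SVP in the gas phase.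

B: And is it early or late for C8-C6?

A: Early or late is judged here by the bond order: the breaking bond has come 63% of its way at the transition state (early under 40%, late over 60%), which makes it late; the place on the way, in per cent of the stretch, is a second measure. The path runs in one stage.

B: What of C8-C6 past the transition state?

A: Once 73% of the stretch of the path in which the bonds change lies behind, the electronic energy at B3LYP-D3(BJ)/def2-SVP in the gas phase has come to 24.2 kcal/mol above the minimum at the reactant end of the path; C8-C6 measures 2.31 Å (bond order 0.24). The path goes on beyond the point at 73% of that stretch: the energy there is still 29.4 kcal/mol above the minimum at the product end of the path. The step comes with a -5.2 kcal/mol reaction energy between the minima at the two ends of the path, in electronic energy at B3LYP-D3(BJ)/def2-SVP in the gas phase.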